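Notes to self, reading the groups at the reacting atoms in `Brc1ccc([C:8]#[C:2][CH2:7][B:9]2OCCO2)cc1.[CH2:1]=[O:5]>>Brc1ccc([C:8](=[C:2]=[CH2:7])[CH2:1][O:5][B:9]2OCCO2)cc1`, left side first. C8 is an alkyne carbon bearing a para-bromophenyl ring. Its partner in the triple bond, C2, bears the methylene carbon C7. C7 carries two hydrogens and the boron atom B9, which makes this a propargylic boron compound. Besides C7, B9 carries two oxygens. The boron unit is a cyclic ester of ethylene glycol, a five-membered ring of boron, two oxygens and two methylene carbons. The partner on the left is formaldehyde, `[CH2:1]=[O:5]`, with two hydrogens on C1 and a double bond from C1 to O5.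

As drawn, from left to right, this step is a propargylboration of an aldehyde, in which the far end of the triple bond takes the carbonyl carbon over a ring of six.

The right side is a single molecule, `[CH2:7]=[C:2]=[C:8]([CH2:1][O:5][B:9]1OCCO1)c1ccc(Br)cc1`, an allene that also holds a boron ester. Two bonds are new on this side: C8-C1 and B9-O5. The bond C7-B9 is gone. O5-C1 drops to a single bond. C2-C7 rises to a double bond, and C8-C2, triple on the left, is a double bond on the right. In the product, C7 is a methylene end on the allene, and C2 is its central carbon, with two double bonds and no hydrogen. C8 bears the para-bromophenyl ring and C1, and C1 is a methylene carbon joined to C8 and O5. B9 now carries three oxygens: O5 and the two of its ring.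

The energies are electronic, in the gas phase; one set of geometries, optimised at B3LYP-D3(BJ)/def2-SVP, serves both levels; reaction energies are differences between the separate, relaxed molecules of the two sides. This step's reaction energy is -42.2 kcal/mol at B3LYP/def2-SVP and -48.5 kcal/mol at B3LYP-D3(BJ)/def2-SVP, a shift of -6.3 kcal/mol. Among the 48 steps counted for this class, shifts run from -7.3 kcal/mol to -4.4 kcal/mol in eight cases of ten, with a median of -5.8 kcal/mol; not among those counted, this step lies inside that span. For a further step in this class, take 5.8 kcal/mol off its reaction energy at B3LYP/def2-SVP to estimate the one at B3LYP-D3(BJ)/def2-SVP; 1.5 kcal/mol is the margin (how far that span reaches from its median); that margin is on the change of level alone. On this step: -42.2 kcal/mol less 5.8 kcal/mol gives -48.0 kcal/mol; the value computed at B3LYP-D3(BJ)/def2-SVP is -48.5 kcal/mol; the two values lie 0.5 kcal/mol apart, inside the margin; without the median shift the two values lie 6.3 kcal/mol apart.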